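The bonds to be made and broken are named by the labels of the step `COC(=O)[c:5]1c(=O)o[cH:7][cH:3][cH:9]1.c1cc([CH:1]=[CH2:6])cs1>>COC(=O)[C@@:5]12C(=O)O[C@@H:7]([CH:3]=[CH:9]1)[CH2:6][C@H:1]2c1ccsc1`. The step drawn here, read from left to right, is a Diels-Alder reaction of a 2-pyrone with an alkene.

The left side holds two molecules. The pyrone is a six-membered ring of C5, the lactone carbonyl carbon, the ring oxygen, C7, C3 and C9. A methyl ester group stands on C5, while C7, C3 and C9 each carry one hydrogen, and C7 is the ring carbon bonded to the ring oxygen. The alkene partner is a vinyl group on a thiophene ring, attached at a ring carbon beta to sulfur. Its C1 bears the thiophene ring and one hydrogen, and its C6 is the methylene end.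

Two bonds form, C5-C1 and C7-C6, and the drawing has no bond that breaks. C5-C9 drops to a single bond, C3-C7 drops to a single bond, and C1-C6 drops to a single bond, while C9-C3 rises to a double bond.

The right side is one molecule, a bridged bicyclic lactone with C5 and C7 as its bridgeheads. Three bridges of two atoms each join these carbons: the lactone carbonyl carbon with the ring oxygen, C9 with C3, and C1 with C6. In the product, C5 bears the ester carbon, the lactone carbonyl carbon, C9 and C1. C7 bears the ring oxygen, C3, C6 and one hydrogen. C1 bears the thiophene ring, one hydrogen, C5 and C6. The product is drawn with a defined configuration at C5, C7 and C1.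

A reaction energy is the difference between the separate, relaxed molecules of the two sides; the geometries come from B3LYP-D3(BJ)/def2-SVP and stay the same at both levels; the energies are electronic, in the gas phase. The reaction energy of this step is -26.0 kcal/mol at M06-2X/def2-TZVP, -30.9 kcal/mol at ωB97M-V/def2-TZVP; the shift is -4.9 kcal/mol. In this class, with 317 steps counted, the median shift is -4.1 kcal/mol, with eight of ten between -4.7 kcal/mol and -3.5 kcal/mol; this step, one of those counted, lies under that span. As to a further step of the class, the reaction energy at ωB97M-V/def2-TZVP is estimated as the one at M06-2X/def2-TZVP less 4.1 kcal/mol, usually to within 0.6 kcal/mol, as far as that span reaches from the median; the margin is on the shift between the two levels alone, not on how accurate either level is. For this step the rule yields -26.0 kcal/mol less 4.1 kcal/mol, that is -30.1 kcal/mol, against -30.9 kcal/mol at ωB97M-V/def2-TZVP; the two values lie 0.8 kcal/mol apart, outside the margin.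

How often such an estimate holds was counted on some computed cases of the class; for further cases it may hold less often.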